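What changes, atom by atom, in `COB(OC)[C@@H]1[C@@H](C)[C@H:5]2[C:9](=O)[O:8][C@@H:1]1[CH:4]=[CH:3]2>>O=[C:9]=[O:8].COB(OC)[C@@H]1[C@@H](C)[CH:5]=[CH:3][CH:4]=[CH:1]1`, and what does the calculation say of this step and of a further one of its class?

Two bonds have to break, C5-C9 and C1-O8, and the bonds to be made are all second bonds between atoms already joined. As drawn, from left to right, this step is a retro-Diels-Alder loss of carbon dioxide from the bicyclic adduct of a 2-pyrone and an alkene.

The left side is a single molecule, a bicyclic cyclic ester. Its bridgehead carbons, C1 and C5, each bear one hydrogen and are linked by three bridges of two atoms each. One bridge is the alkene unit, with C3 on C5 and C4 on C1. The second is the ester unit, with C9 on C5 and O8 on C1, and C9 also carries a carbonyl oxygen. The third is a pair of saturated carbons: the one on C1 bears a boron atom with two methoxy groups, and the one on C5 bears a methyl group.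

The right side holds two molecules. One is carbon dioxide, built from C9, O8 and the carbonyl oxygen, and O8-C9 rises to a double bond. The other is a cyclohexadiene, a ring of six carbons with the boron group and the methyl group on neighbouring saturated carbons. In that ring, C5-C3 rises to a double bond, C4-C1 rises to a double bond, and C3-C4 drops to a single bond. C1 ends with three neighbours: its hydrogen, C4 and the boron-bearing carbon. C5 ends with its hydrogen, C3 and the methyl-bearing carbon.

One set of geometries, optimised at B3LYP-D3(BJ)/def2-SVP, serves both levels; electronic energies in the gas phase are used throughout; reaction energies are differences between the separate, relaxed molecules of the two sides. The reaction energy of this step is -1.8 kcal/mol at B3LYP-D3(BJ)/def2-SVP, -0.4 kcal/mol at ωB97M-V/def2-TZVP; the shift is +1.4 kcal/mol. Among the 384 steps counted for this class, the median shift is +1.5 kcal/mol and eight of ten fall between +0.7 kcal/mol and +2.7 kcal/mol; this step, one of those counted, lies inside that span. On a further step of the class, the reaction energy at ωB97M-V/def2-TZVP is estimated as the one at B3LYP-D3(BJ)/def2-SVP plus 1.5 kcal/mol; the margin is 1.2 kcal/mol (how far the span above reaches from its median); that margin is on the change of level alone. For this step the rule yields -1.8 kcal/mol plus 1.5 kcal/mol, that is -0.3 kcal/mol, against -0.4 kcal/mol at ωB97M-V/def2-TZVP, 0.1 kcal/mol away, inside the margin.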